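Student: If someone sees only the drawn structures of this rearrangement, what can they say about its transition state and barrier, and how does that compare with the calculation?

Tutor: Let us begin with what the forecaster had in hand. It saw the reactant `O[C:5]1(O)[CH2:4][CH:8]1[NH2:6]`, the product `O[C:5](O)([NH2:6])[CH:8]=[CH2:4]` and the list of bonds that change. It saw nothing of the calculation's numbers. From the drawings anyone can read the following. The reactant is a three-membered ring of C5, C4 and C8. C5 bears two hydroxyl groups, and C8 bears the amino group with N6. In the product the ring is open, and N6 sits on C5 beside the two hydroxyl groups. Between the two drawings C5-C4 breaks, C8-N6 breaks, C5-N6 forms, and C8-C4 rises to a double bond. The four reacting atoms C5, C4, C8 and N6 make a ring of four at the transition state.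

Now the reasoning. The forecaster pictured a ring opening joined to a shift of the amino group from one carbon to its neighbour. It reasoned that the lone pairs of the two hydroxyl groups could support C5 as its ring bond lengthens. It thought that the lone pair of the nitrogen could bridge its old and its new carbon. The opening of the small ring was expected to help the barrier. The forecaster argued that several bonds would have to reorganise in a tight, bridged arrangement with only partial compensation for what breaks. The barrier should therefore stand in the upper range for a small neutral molecule rearranging alone. For the geometry, the forecaster expected a ring bond stretched beyond a single bond but not gone, and it expected the new bond to nitrogen to be long as well. It judged breaking and forming to be about equally advanced, so the transition state should be central.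

Bond orders (Wiberg, IAO basis) and IAO charges are ours, at B3LYP-D3(BJ)/def2-SVP on the geometries of the RGD1 data set. The saddle point and the energies are that set's own: electronic energies at B3LYP-D3/TZVP in the gas phase, each side as the set optimised it. The set assigned the saddle point to this reaction with a trained classifier, and it reports no path followed from it at a DFT level.

Take the geometry of the saddle point next, where the calculation gives 2.16 Å for C5-N6 and 2.42 Å for C5-C4 and 1.75 Å for C8-N6 at the transition state. The bond orders belonging to that picture are a C5-N6 bond order of 0.25, a C5-C4 bond order of 0.14 and a C8-N6 bond order of 0.58. The bond between the two carbons of the coming vinyl group shows a C8-C4 bond order of 1.34. On how far each bond has come: C5-C4 has made 86% of its change in bond order, and C8-N6 has made 44% of its change in bond order. For the new bond, C5-N6 has made 23% of its change in bond order. Breaking is thus further along than forming, whereas the forecaster had judged them about equally advanced. Over all three, on average the three forming and breaking bonds stand at 51% of their change in bond order. The charges at the two carbons of the opened ring bond are C5 with a charge of 0.54 e and C4 with a charge of -0.57 e.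

Then the energies. The calculation gives a barrier of 70.6 kcal/mol above the reactant. For the step as a whole it gives a reaction energy of -16.0 kcal/mol. For the way back there is a reverse barrier above the product that comes to 86.5 kcal/mol.

Now the verdicts, item by item. On the new bond to nitrogen: the blind forecast of 2.00 Å for C5-N6 at the transition state came out 0.16 Å too short. On the ring bond: the forecast of 2.10 Å for C5-C4 came out 0.32 Å too short. On the position of the saddle point: the blind forecast that the transition state would be central holds: this is a central transition state. On the height: the blind forecast of 47.0 kcal/mol for the barrier came out 23.6 kcal/mol too low.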